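One partner, `[CH:4]#[N+:6][NH-:5]`, is a chain of three heavy atoms. Its terminal carbon C4 carries one hydrogen, the central atom N6 carries a formal positive charge, and the terminal atom N5 carries one hydrogen and a formal negative charge. The other partner, `[CH2:9]=[CH:1]C(=O)C(F)(F)F`, has a double bond between C1 and C9. C1 bears a ketone group that carries a trifluoromethyl group, while C9 is a bare methylene end. The two ends of the chain can meet the two ends of the double bond in two ways, and each way closes a ring of five atoms. On the substituted carbon at nitrogen path, C4-C9 forms and N5-C1 forms, giving `O=C([C@@H:1]1[CH2:9][CH:4]=[N:6][NH:5]1)C(F)(F)F`. On the substituted carbon at carbon path, C4-C1 forms and N5-C9 forms, giving `O=C([C@H:1]1[CH:4]=[N:6][NH:5][CH2:9]1)C(F)(F)F`. In both products C1-C9 is a single bond and C4 is double-bonded to N6, with the ketone group still on C1.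

From the structures one would expect the trifluoromethyl ketone group to pull electron density hard out of the double bond. C9 should then be the point of attack. The forecaster reasoned that C4 would be the nucleophilic end of the dipole. C4 should reach for C9 while N5 would close onto C1. The other path should put N5, the weaker donor end, on the better acceptor site. It should also force C4 toward the carbon that bears the acyl group. The forecaster judged that this pairing would cost electronic matching. The forecaster expected that the path joining the substituted carbon to nitrogen would have the lower electronic barrier. The forecaster guessed a size for the gap between the two barriers as well.

Barriers are counted from the separated molecules; unless something else is named they are given in electronic energy, in the gas phase, at ωB97M-V/def2-TZVP//B3LYP-D3(BJ)/def2-SVP. On the order of the two barriers, the blind forecast that the substituted carbon at nitrogen path would have the lower barrier holds: the barrier in electronic energy above the separated molecules at ωB97M-V/def2-TZVP//B3LYP-D3(BJ)/def2-SVP in the gas phase on the substituted carbon at carbon path, 0.3 kcal/mol, is higher than that on the substituted carbon at nitrogen path, -0.8 kcal/mol. As for the size of the gap, the blind forecast of 2.5 kcal/mol for the gap by which the substituted carbon at nitrogen path would lie below the other, both barriers taken in electronic energy above the separated molecules at ωB97M-V/def2-TZVP//B3LYP-D3(BJ)/def2-SVP in the gas phase, came out 1.4 kcal/mol too large, which counts as a hit.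

Each path can now be followed to its saddle point, where the reacting atoms form a ring of five atoms, with the ketone's carbonyl group s-cis to the reacting C1-C9 double bond on both paths. The bond orders are of Wiberg's kind, in the IAO basis and the charges are IAO charges, at B3LYP-D3(BJ)/def2-SVP. C4-C9 stands at 26% of its change in bond order at the transition state of the substituted carbon at nitrogen path, and N5-C1 stands at 12% of its change in bond order. C4-C1 stands at 19% of its change in bond order at the transition state of the substituted carbon at carbon path, and N5-C9 stands at 30% of its change in bond order. The transition state is early in both paths.

The substituted carbon at nitrogen path is favoured over the substituted carbon at carbon path, of the paths computed: the barrier in electronic energy above the separated molecules at ωB97M-V/def2-TZVP//B3LYP-D3(BJ)/def2-SVP in the gas phase of the substituted carbon at carbon path lies 1.1 kcal/mol above that of the substituted carbon at nitrogen path.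

What do the charges at the two saddle points look like? The two paths are about the same in the charge on C4 and the charge on N5, all at the transition state. The vinyl carbons of the ketone partner are the atoms left to compare. The calculation places -0.23 e on C9 at the transition state of the substituted carbon at nitrogen path and -0.22 e on C1. The corresponding values are -0.24 e on C1 at the transition state of the substituted carbon at carbon path and -0.21 e on C9.

The two ring products remain to be compared. Between them, the reaction energy in electronic energy between the separate, relaxed molecules of the two sides at ωB97M-V/def2-TZVP//B3LYP-D3(BJ)/def2-SVP in the gas phase on the substituted carbon at nitrogen path, -66.5 kcal/mol, is lower than that on the substituted carbon at carbon path, -65.4 kcal/mol. For comparison, the barrier in electronic energy above the separated molecules at B3LYP-D3(BJ)/def2-SVP in the gas phase on the substituted carbon at carbon path, -3.3 kcal/mol, is higher than that on the substituted carbon at nitrogen path, -5.5 kcal/mol.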